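Formic acid `O=CO` and N-methylethylamine `CCNC` combine in one step to a single product, `O[CH:7]=[O:8].C[NH:9][CH2:2]C>>C[NH:9][C@H:7](O)[O:8][CH2:2]C`. How high is the barrier of this step, and where does its transition state lie between the two sides? The convention is this: barriers are counted from the separate reactants, each as the data set optimised it on its own; unless something else is named they are given in electronic energy, in the gas phase, at B3LYP-D3/TZVP. The energies are the RGD1 data set's own, at B3LYP-D3/TZVP; the set assigned the saddle point to this reaction with a trained classifier and reports no path followed from it at a DFT level; bond orders and charges are ours, at B3LYP-D3(BJ)/def2-SVP on the data set's geometries.

The solution begins with the drawn structures. In the reactants C7 carries a double bond to O8 and a hydroxyl group, while N9 carries a hydrogen, a methyl group and the ethyl group, whose methylene carbon is C2. In the product N9 is bonded to C7, and C2 is bonded to O8. Two bonds therefore form, N9-C7 and C2-O8, and C2-N9 breaks. C7-O8 drops to a single bond. The four reacting atoms N9, C7, O8 and C2 close a ring of four at the saddle point, and the ethyl group changes its partner inside that ring.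

What does such a ring cost? The forecaster reasoned that a saturated carbon would have to leave nitrogen and bind oxygen from the same side, as a five-coordinate centre held at acute angles. It reasoned that the linear back-side arrangement of a cheap substitution should be out of reach here. The forecaster thought that the nitrogen should be a weakened nucleophile while it gives up its ethyl group, and that the acid carbonyl should be a poor electrophile under donation from its hydroxyl oxygen. The forecaster judged the product to be close in energy to the reactants, so it expected no help for the barrier from that side. A very costly step was therefore expected.

For this case the calculation gives a 59.3 kcal/mol barrier in electronic energy at B3LYP-D3/TZVP in the gas phase (above the separate reactants, each as the data set optimised it on its own). On the height: the blind forecast of 58.0 kcal/mol for the barrier in electronic energy at B3LYP-D3/TZVP in the gas phase (above the separate reactants, each as the data set optimised it on its own) came out 1.3 kcal/mol too low, which counts as a hit. The balance between the two sides comes out as a reaction energy of -0.6 kcal/mol in electronic energy at B3LYP-D3/TZVP in the gas phase (between the molecules of the two sides, each as the data set optimised it on its own). The back reaction accordingly faces a reverse barrier of 59.9 kcal/mol in electronic energy at B3LYP-D3/TZVP in the gas phase (above the product as the data set optimised it on its own).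

The next question is the geometry of the ring. The forecaster argued that N9 should be bound to C7 if the ethyl group is to be released without a cation of its own, so it expected that contact to be a stretched single bond. The forecaster pictured C2 held between N9 and O8 by two long, weak partial bonds. The calculated saddle point shows N9-C7 at 1.48 Å and C2-O8 at 2.19 Å and C2-N9 at 2.21 Å at the transition state. On the forming bond to nitrogen: the forecast of 1.60 Å for N9-C7 came out 0.12 Å too long, which counts as a hit. On the breaking bond: the forecast of 2.05 Å for C2-N9 came out 0.16 Å too short.

How far has each bond come? Here by bond order is meant the Wiberg bond order in the IAO basis, by charge the IAO charge, at B3LYP-D3(BJ)/def2-SVP on the data set's geometries. The calculation gives N9-C7 with a bond order of 0.90 at the transition state, C2-O8 with a bond order of 0.38 and C2-N9 with a bond order of 0.39. The carbonyl bond appears as C7-O8 with a bond order of 1.20. As shares of the whole change, N9-C7 stands at 89% of its change in bond order, and C2-N9 stands at 61% of its change in bond order. For the bond to oxygen, C2-O8 stands at 40% of its change in bond order. Between the two forming bonds, N9-C7 is further along than C2-O8 at the transition state. Over the ring, the three forming and breaking bonds have made 64% of their change in bond order on average at the transition state, and the transition state is late.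

The answer: a barrier of 59.3 kcal/mol in electronic energy at B3LYP-D3/TZVP in the gas phase (above the separate reactants, each as the data set optimised it on its own); a late transition state.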